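What can be read off the drawing before anything is computed? The reactant `CO[C:8]1(OC)[N:1]=[N:4][C:7](C#N)(C#N)[O:6]1` is a five-membered ring. Going round it, C8 carries two methoxy groups and is bonded to N1 and O6; C7 carries two cyano groups and is bonded to N4 and O6; and N1 and N4 share a double bond. The step as drawn is `CO[C:8]1(OC)[N:1]=[N:4][C:7](C#N)(C#N)[O:6]1>>CO[C:8](OC)=[O+:6][C-:7](C#N)C#N.[N:1]#[N:4]`. As drawn, from left to right, this step is a loss of dinitrogen from a 2,5-dihydro-1,3,4-oxadiazole to a short-lived carbonyl ylide. C8-N1 breaks and N4-C7 breaks, which releases the two nitrogen atoms as dinitrogen. N1-N4 rises to a triple bond, and C8-O6 rises to a double bond in the drawn product, with a formal positive charge on O6 and a formal negative charge on C7.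

A sceptic asks what is meant by the height of the saddle point between these structures. Which kind of energy is being quoted, and does the answer change with that kind? A convention has to come before any number: energies are given in electronic energy at ωB97M-V/def2-TZVP//B3LYP-D3(BJ)/def2-SVP in the gas phase, unless something else is named, and a barrier is counted from the reactant at its lowest located minimum.

On that convention the calculation assigns this step a 10.4 kcal/mol barrier in electronic energy above the reactant at its lowest located minimum at ωB97M-V/def2-TZVP//B3LYP-D3(BJ)/def2-SVP in the gas phase. What does that number leave out? It contains no vibration of the nuclei. Zero-point energy is the vibrational energy that a molecule keeps even in its lowest vibrational state. With this term included, the step has a 9.3 kcal/mol barrier in electronic energy with zero-point energy above the reactant at its lowest located minimum at ωB97M-V/def2-TZVP//B3LYP-D3(BJ)/def2-SVP in the gas phase.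

What has to be known next is the thermal contribution. As an enthalpy, the computed climb comes to a 9.4 kcal/mol barrier in enthalpy above the reactant at its lowest located minimum at ωB97M-V/def2-TZVP//B3LYP-D3(BJ)/def2-SVP in the gas phase. Free energy is the next kind to examine, and its harmonic form gives a 9.6 kcal/mol barrier in free energy (harmonic, 1 atm) above the reactant at its lowest located minimum at ωB97M-V/def2-TZVP//B3LYP-D3(BJ)/def2-SVP in the gas phase.

Does the handling of the low modes matter? Treated after Grimme, they give a 9.3 kcal/mol barrier in free energy (low modes after Grimme, 1 atm) above the reactant at its lowest located minimum at ωB97M-V/def2-TZVP//B3LYP-D3(BJ)/def2-SVP in the gas phase.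

One choice remains open: what happens when the standard state is changed? The harmonic treatment now gives a 9.6 kcal/mol barrier in free energy (harmonic, 1 M) above the reactant at its lowest located minimum at ωB97M-V/def2-TZVP//B3LYP-D3(BJ)/def2-SVP in the gas phase. The Grimme treatment gives a 9.3 kcal/mol barrier in free energy (low modes after Grimme, 1 M) above the reactant at its lowest located minimum at ωB97M-V/def2-TZVP//B3LYP-D3(BJ)/def2-SVP in the gas phase.

Where does the step lead, once the carbonyl ylide and dinitrogen have formed? The geometry level finds a -15.3 kcal/mol reaction energy in electronic energy between the minima at the two ends of the path at B3LYP-D3(BJ)/def2-SVP in the gas phase. The calculation finds a -11.7 kcal/mol reaction energy in electronic energy between the minima at the two ends of the path at ωB97M-V/def2-TZVP//B3LYP-D3(BJ)/def2-SVP in the gas phase.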